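`C[C:2]([O:5][C@@H:4](Cc1ccccc1)[CH:3]=[CH2:7])=[NH:1]`

In the imidate, C2 carries a methyl group, is double-bonded to N1 and is single-bonded to O5. O5 leads on to C4, which bears a benzyl group and the vinyl unit C3 and C7. The step as drawn is `C[C:2]([O:5][C@@H:4](Cc1ccccc1)[CH:3]=[CH2:7])=[NH:1]>>C[C:2](=[O:5])[NH:1][CH2:7]/[CH:3]=[CH:4]\Cc1ccccc1`.

As drawn, from left to right, this step is a [3,3]-sigmatropic rearrangement of an allylic imidate to an amide (the Overman type).

N1-C7 forms and O5-C4 breaks. At the transition state the reacting atoms form a ring of six atoms in a chair shape. The product is drawn with the C3-C4 double bond cis.

From these structures the forecaster expected a step that runs well downhill. It reasoned that the amide would gain a stronger carbonyl bond and full conjugation of the nitrogen lone pair. The forecaster also expected help from a terminal alkene becoming an internal one. It thought the cis geometry would temper the gain slightly. For the climb, the forecaster pictured a neutral, uncatalysed shift. It argued that the methyl group on C2 would give no particular acceleration. It assumed that the benzyl group on C4 would add some cost to the intrinsic barrier.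

For the numbers that come next, unless the sentence names something else, read every energy as electronic energy at ωB97M-V/def2-TZVP on geometries from B3LYP-D3(BJ)/def2-SVP in the gas phase and every barrier as measured from the reactant at its lowest located minimum. The calculation arrives at a 44.0 kcal/mol barrier at ωB97M-V/def2-TZVP//B3LYP-D3(BJ)/def2-SVP in the gas phase, in electronic energy, above the reactant at its lowest located minimum. The blind forecast of 30.0 kcal/mol for the barrier in electronic energy above the reactant at its lowest located minimum at ωB97M-V/def2-TZVP//B3LYP-D3(BJ)/def2-SVP in the gas phase proved 14.0 kcal/mol too low.

The same saddle point can be quoted in other kinds of energy. Zero-point energy brings the count to a 42.9 kcal/mol barrier at ωB97M-V/def2-TZVP//B3LYP-D3(BJ)/def2-SVP in the gas phase, in electronic energy with zero-point energy, above the reactant at its lowest located minimum. Enthalpy comes to a 42.5 kcal/mol barrier at ωB97M-V/def2-TZVP//B3LYP-D3(BJ)/def2-SVP in the gas phase, in enthalpy, above the reactant at its lowest located minimum. The harmonic free energy stands at a 43.6 kcal/mol barrier at ωB97M-V/def2-TZVP//B3LYP-D3(BJ)/def2-SVP in the gas phase, in free energy (harmonic, 1 atm), above the reactant at its lowest located minimum.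

The treatment of low modes after Grimme gives each vibration an entropy between that of a harmonic oscillator and that of a free rotor, closer to the rotor the softer the vibration, while zero-point energy and enthalpy stay harmonic. This treatment yields a 43.3 kcal/mol barrier at ωB97M-V/def2-TZVP//B3LYP-D3(BJ)/def2-SVP in the gas phase, in free energy (low modes after Grimme, 1 atm), above the reactant at its lowest located minimum. On the other standard state it yields a 43.3 kcal/mol barrier at ωB97M-V/def2-TZVP//B3LYP-D3(BJ)/def2-SVP in the gas phase, in free energy (low modes after Grimme, 1 M), above the reactant at its lowest located minimum.

The electronic energy can also be taken at other levels. On the geometries optimised at B3LYP-D3(BJ)/def2-SVP, the saddle point's and those of the minima on both sides, the barrier in electronic energy above the reactant at its lowest located minimum in the gas phase comes to 38.3 kcal/mol at B3LYP-D3(BJ)/def2-SVP, 45.4 kcal/mol at M06-2X/6-31G(d), 43.2 kcal/mol at ωB97X-D/6-311+G(d,p), 43.9 kcal/mol at ωB97X-D/def2-TZVP and 44.0 kcal/mol at ωB97M-V/def2-TZVP.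

Continuum solvent comes last, and the barrier, counted from the reactant at its lowest located minimum, falls by 2.4 kcal/mol on the way from the gas phase into a conductor-like polarizable continuum model of acetonitrile, at B3LYP-D3(BJ)/def2-SVP, in electronic energy. With the second solvent, the barrier, counted from the reactant at its lowest located minimum, falls by 1.3 kcal/mol on the way from the gas phase into a conductor-like polarizable continuum model of toluene, at B3LYP-D3(BJ)/def2-SVP, in electronic energy.

The path ends with a -18.6 kcal/mol reaction energy at ωB97M-V/def2-TZVP//B3LYP-D3(BJ)/def2-SVP in the gas phase, in electronic energy, between the minima at the two ends of the path. The blind forecast of -17.0 kcal/mol for the reaction energy in electronic energy between the reactant and the product, each at its lowest located minimum at ωB97M-V/def2-TZVP//B3LYP-D3(BJ)/def2-SVP in the gas phase proved 2.2 kcal/mol too low.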